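Let us put the step on the board and read it slowly: `COC(=O)CC[C:2]#[CH:7].C1CO[BH:4]O1>>COC(=O)CC/[CH:2]=[CH:7]/[B:4]1OCCO1`. On the left we have a chain that carries a triple bond at one end and a methyl ester group at the other. C7 is the terminal carbon of that triple bond and carries one hydrogen. C2 is its inner carbon, and next to it sit two methylene groups in a row, which lead on to the carbonyl carbon of the ester group. The second partner is a five-membered ring of one boron, two oxygens and two carbons. Its boron is B4, with an oxygen on each side and H4 as its third substituent.

The step drawn here, read from left to right, is a hydroboration of an alkyne by a free monomeric borane, boron and hydrogen adding to one side over four centres.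

We can count what the drawing asks for. C7-B4 forms, C2-H4 forms, and B4-H4 breaks. So two bonds form and one breaks, and boron and hydrogen land on neighbouring carbons: B4 on the terminal carbon C7, the former H4 on the inner carbon C2. C7-C2 is drawn triple on the left and double on the right. The ring, the two methylene groups and the ester group are drawn alike on both sides.

Now we need energies and bond orders, and we start by saying what we mean by them. What follows is electronic energy at B3LYP-D3(BJ)/def2-SVP in the gas phase, with each barrier counted from the complex of the two partners, wherever nothing else is named. By bond order is meant the Wiberg bond order in the IAO basis.

Let us keep our eyes on C7-B4, C2-H4 and B4-H4 at a point near the start of the stretch. 3% into the stretch of the path in which the bonds change, the electronic energy at B3LYP-D3(BJ)/def2-SVP in the gas phase stands at 19.7 kcal/mol above the complex of the two partners; C7-B4 is 2.28 Å long (bond order 0.15), C2-H4 is 2.34 Å long (0.00), B4-H4 is 1.19 Å long (0.93).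

Now we move on to the top of the climb: where does the transition state lie? The transition state comes at 40% of the stretch of the path in which the bonds change.

How high is it? The climb comes out as a barrier of 38.3 kcal/mol in electronic energy above the complex of the two partners at B3LYP-D3(BJ)/def2-SVP in the gas phase, and right beside it we set a barrier of 38.7 kcal/mol in electronic energy above the complex of the two partners at ωB97M-V/def2-TZVP//B3LYP-D3(BJ)/def2-SVP in the gas phase.

How far have the three bonds on our list come at that saddle point? At the transition state the three forming and breaking bonds stand, on average, at 34% of their change in bond order; under 40% counts as early and over 60% as late, so it is early; the per cent of the stretch measures something else, the place on the way.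

Now we read C7-B4, C2-H4 and B4-H4 at that same place. 40% into the stretch of the path in which the bonds change, the electronic energy at B3LYP-D3(BJ)/def2-SVP in the gas phase stands at 38.3 kcal/mol above the complex of the two partners; C7-B4 is 1.74 Å long (bond order 0.56), C2-H4 is 1.71 Å long (0.17), B4-H4 is 1.26 Å long (0.67).

Looking onward, the point at 40% of that stretch is not the path's end: its energy stands 83.2 kcal/mol above the minimum at the product end of the path. The step as drawn has a reaction energy that comes to -44.9 kcal/mol in electronic energy between the minima at the two ends of the path at B3LYP-D3(BJ)/def2-SVP in the gas phase.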